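`C/[CH:2]=[CH:8]/[CH-:7][N+:3](c1ccc(C#N)cc1)=[CH2:5]>>C[C@H:2]1[CH2:5][N:3](c2ccc(C#N)cc2)[CH:7]=[CH:8]1`

`C[Si](C)(C)C[N+:3](=[CH2:5])[CH-:7]/[CH:8]=[CH:2]/C>>C[Si](C)(C)C[N:3]1[CH2:5][C@@H:2](C)[CH:8]=[CH:7]1`

Taken from left to right as drawn, each of the two reactions is a 1,5-electrocyclisation of a C-vinyl azomethine ylide.

Both reactions share one five-atom chain, C5, N3, C7, C8, C2, with a methyl group on C2. Left-hand side of the 4-cyanophenyl member and of the (trimethylsilyl)methyl member alike: an open-chain ylide, with C5 a methylene end doubly bonded to N3, N3 carrying the positive formal charge, C7 the negative one, and C8 doubly bonded to C2. Right-hand side of each: a five-membered ring with one nitrogen in it and no formal charges. New on the right: the C5-C2 bond, which closes the ring and makes C2 a stereocentre. No bond is gone outright. N3-C5 drops to a single bond, C8-C2 drops to a single bond, and C7-C8 rises to a double bond. The one changed group is the substituent on N3, and it sits there on both sides, directly on an atom whose bonds change. In the 4-cyanophenyl member, N3 carries a carbon of the benzene ring, with the cyano group on the opposite ring carbon, further off. In the (trimethylsilyl)methyl member, N3 carries a methylene carbon, and the silicon with its three methyl groups stands one atom further off.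

Reaction energies are ranked with their signs, the more negative being the lower, and not ranked at 1.0 kcal/mol or less apart; only the kind of energy changes; level and medium stay B3LYP-D3(BJ)/def2-SVP and the gas phase; the same structures, optimised at B3LYP-D3(BJ)/def2-SVP, are used for both kinds of energy, and the harmonic frequencies come from that level; right-hand side less left-hand side, taken between the reactant and the product, each at its lowest located minimum: that is either member's reaction energy; the zero-point-corrected energy of a molecule is its electronic energy together with what its harmonic vibrations hold at absolute zero.

For the reaction energy in electronic energy the calculation returns -45.1 kcal/mol for the 4-cyanophenyl member and -32.5 kcal/mol for the (trimethylsilyl)methyl member; the 4-cyanophenyl member's reaction energy is the lower of the two, by 12.6 kcal/mol.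

In the zero-point-corrected energy the 4-cyanophenyl member shows a reaction energy of -42.2 kcal/mol, the (trimethylsilyl)methyl member one of -31.0 kcal/mol: the 4-cyanophenyl member is lower in reaction energy by 11.2 kcal/mol.

Subtracting the 4-cyanophenyl member's reaction energy from the (trimethylsilyl)methyl member's gives the energy of a formal exchange: the (trimethylsilyl)methyl member's reaction forwards, the 4-cyanophenyl member's backwards.

As the kind of energy changes, the 4-cyanophenyl member's reaction energy shifts by +2.9 kcal/mol, the (trimethylsilyl)methyl member's by +1.5 kcal/mol; that takes the difference from +12.6 kcal/mol to +11.2 kcal/mol: a change of 1.4 kcal/mol.

For 154 counted pairs from 112 reactions of the class, by size, reaction energies shift by 2.1 kcal/mol in the median and differences change by 0.2 kcal/mol; eight in ten differences change by no more than 0.5 kcal/mol; a lower member can be named in electronic energy in 132 pairs: in the zero-point-corrected energy the same member is lower in 128, the other in none, and the call is too close in 4; the pairs counted for the class include this pair.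

If a pair is a new one of this class, the difference in electronic energy serves as the estimate in the zero-point-corrected energy, to within 0.5 kcal/mol eight times out of ten; in 128 of the 132 ranked pairs the lower member stays the same; single reaction energies are shifted at least twice as much, 2.1 kcal/mol against 0.2 kcal/mol in the median; agreement between the two settings is counted; the accuracy of the harmonic treatment is a separate matter.

Carried over unchanged, this pair's difference would be off by 1.4 kcal/mol, outside the 0.5 kcal/mol allowed; in electronic energy as in the zero-point-corrected energy, the lower reaction energy belongs to the 4-cyanophenyl member.

How often such an estimate holds was counted on some computed cases of the class; for further cases it may hold less often.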